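At the reactant end of the path lies one molecule, `C[N+:8](C)([CH2-:5])[CH2:4][CH2:6]C#N`. N8 carries the formal positive charge and four carbon substituents: two methyl groups, the methylene carbon C5 and the methylene carbon C4. C5 bears the formal negative charge, so the two formal charges sit on neighbouring atoms. From C4 the chain runs on to C6, which holds the cyano group and the hydrogen H6. Read along the chain, the atoms come as C5, N8, C4, C6, H6, and the two ends of that row are the carbon with the negative charge and the hydrogen that moves in the drawn reaction. All of these connections stand as drawn here.

The step as drawn is `C[N+:8](C)([CH2-:5])[CH2:4][CH2:6]C#N>>C[N:8](C)[CH3:5].N#C[CH:6]=[CH2:4]`. On the right stand two molecules, the amine `C[N:8](C)[CH3:5]` and the alkene `[CH2:4]=[CH:6]C#N`. Reading the two sides against each other, H6-C5 forms, H6-C6 breaks and C4-N8 breaks, while C6-C4 rises to a double bond. C5 ends as a third methyl group on N8, N8 carries no formal charge in the amine, and the cyano group stays on C6. The step drawn here, read from left to right, is an alpha',beta elimination of a free ammonium ylide over five centres, the ylide carbon taking the beta hydrogen, giving an alkene and a tertiary amine.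

Three matters stand open: where the transition state lies, how far the bonds have come there, and whether the bonds change together or one after the other. By bond order is meant the Wiberg bond order in the IAO basis, by charge the IAO charge. Barriers are counted from the minimum at the reactant end of the path; unless something else is named they are given in electronic energy, in the gas phase, at B3LYP-D3(BJ)/def2-SVP.

The three bonds to watch are H6-C5, H6-C6 and C4-N8. In the calculation, at 1% of the stretch of the path in which the bonds change the electronic energy at B3LYP-D3(BJ)/def2-SVP in the gas phase is 1.6 kcal/mol above the minimum at the reactant end of the path, with H6-C5 at 2.31 Å (bond order 0.06), H6-C6 at 1.12 Å (0.85), C4-N8 at 1.63 Å (0.81).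

Where does the transition state lie? The transition state comes at 16% of the stretch of the path in which the bonds change. That saddle point gives a barrier of 2.9 kcal/mol in electronic energy above the minimum at the reactant end of the path at B3LYP-D3(BJ)/def2-SVP in the gas phase. Beside it stands a barrier of 9.3 kcal/mol in electronic energy above the minimum at the reactant end of the path at ωB97M-V/def2-TZVP//B3LYP-D3(BJ)/def2-SVP in the gas phase. How far have the bond changes come at the saddle point? Judged by how far the bond changes have come at the transition state, 16% on average (under 40% early, over 60% late), the transition state is early; the per cent of the stretch says where it lies on the way, which is another measure.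

Do H6-C6 and H6-C5 change together or one after the other? Along the path H6-C6 and H6-C5 change together. Where is C4-N8 half changed? C4-N8 is half changed at 34% of the stretch of the path in which the bonds change. And the two bonds to H6? H6-C5 is half changed at 46% of that stretch, and H6-C6 is half changed at 46% of that stretch.

C5, C6, H6 and N8 call for a second look. At 49% of the stretch of the path in which the bonds change the electronic energy at B3LYP-D3(BJ)/def2-SVP in the gas phase is 8.6 kcal/mol below the minimum at the reactant end of the path, with H6-C5 at 1.41 Å (bond order 0.62), H6-C6 at 1.53 Å (0.32), C4-N8 at 2.05 Å (0.39). At 49% of that stretch the path is not yet at its end: the energy there lies 38.1 kcal/mol above the minimum at the product end of the path. The step has a reaction energy in electronic energy between the minima at the two ends of the path at B3LYP-D3(BJ)/def2-SVP in the gas phase that comes to -46.7 kcal/mol.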